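Bonds to break, read off `C[C@H]1[C@@H](Br)[C@@H:6]2[C:3](=O)[O:2][C@H:5]1[CH:4]=[CH:8]2>>O=[C:3]=[O:2].C[C@H]1[C@@H](Br)[CH:6]=[CH:8][CH:4]=[CH:5]1`: C6-C3 and C5-O2, and no pair of atoms that was apart on the left is joined on the right. As drawn, from left to right, this step is a retro-Diels-Alder loss of carbon dioxide from the bicyclic adduct of a 2-pyrone and an alkene. The reactant `C[C@H]1[C@@H](Br)[C@H:6]2[CH:8]=[CH:4][C@@H:5]1[O:2][C:3]2=O` is a bridged lactone with C6 and C5 as bridgeheads, each holding one hydrogen, and three two-atom bridges run between them. One bridge is the ester unit: C3 is bonded to C6 and carries the carbonyl oxygen, and O2 is bonded to C5. The second is an alkene, with C8 on C6 and C4 on C5. The third is a pair of saturated carbons, the one on C6 bearing bromine and the one on C5 bearing a methyl group. On the right, C3 and O2 leave as carbon dioxide, `O=[C:3]=[O:2]`, where O2-C3 rises to a double bond. The other product, `C[C@@H]1[CH:5]=[CH:4][CH:8]=[CH:6][C@@H]1Br`, is a six-membered carbocycle, a cyclohexadiene. In it C6-C8 and C4-C5 each rise to a double bond, and C8-C4 drops to a single bond. C6 and C5 become the two ends of the diene. A reaction energy is the difference between the separate, relaxed molecules of the two sides; both levels are run on one set of geometries, from B3LYP-D3(BJ)/def2-SVP; electronic energies in the gas phase are used throughout. From B3LYP/def2-SVP to B3LYP-D3(BJ)/def2-SVP this step's reaction energy goes from -13.8 kcal/mol to -7.7 kcal/mol, a shift of +6.1 kcal/mol. Within the class, over 384 counted steps, the median shift is +6.2 kcal/mol, with eight of ten between +5.5 kcal/mol and +7.2 kcal/mol; this step is among those counted and lies inside that span. As to a further step of the class, add 6.2 kcal/mol to the value at B3LYP/def2-SVP, and the result estimates that step's reaction energy at B3LYP-D3(BJ)/def2-SVP, give or take 1.0 kcal/mol, as far as that span reaches from the median; it is the shift's spread that the margin measures: how near either level comes to the true value is another matter. On this step: -13.8 kcal/mol plus 6.2 kcal/mol gives -7.6 kcal/mol; the calculation at B3LYP-D3(BJ)/def2-SVP has -7.7 kcal/mol, a gap of 0.1 kcal/mol, inside the margin.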